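`C[C:3]#[N+:6][N-:2]/[CH:4]=[C:5](/C1CCCC1)[CH3:7]`

A: The bonds to be made and broken are H7-C3, which forms, and H7-C7, which breaks, in `C[C:3]#[N+:6][N-:2]/[CH:4]=[C:5](/C1CCCC1)[CH3:7]>>C/[CH:3]=[N:6]/[N:2]=[CH:4]\[C:5](C1CCCC1)=[CH2:7]`.

B: Read the left side for me, atom by atom.

A: C3 is the nitrile carbon and carries a methyl group. A triple bond joins C3 to N6, which bears the formal positive charge, and N6 is bonded to N2, which bears the formal negative charge. N2 carries the vinyl group: C4 is bonded to N2, and a double bond joins C4 to C5. C5 carries a cyclopentyl ring of five carbons and the methyl carbon C7, and H7 is one of the three hydrogens on C7.

B: Now the right side.

A: The former H7 stands on C3, and a double bond joins C3 to N6. C4-N2 rises to a double bond, C5-C4 drops to a single bond and C7-C5 rises to a double bond. C7 is now a methylene end, and the formal charges are gone.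

B: The heavy atoms stay where they were bonded.

A: Yes. C3, N6, N2, C4, C5 and C7 make a chain of six atoms on both sides, and the cyclopentyl ring stands on C5 on both sides. H7 alone changes its partner.

B: Name the step as drawn.

A: The step drawn here, read from left to right, is a [1,6] shift of hydrogen from a methyl group, cis to the dipole on the far carbon of the vinyl group, to the nitrile carbon of an N-vinyl nitrile imine, giving an azine. This shift is one of two rival steps of this nitrile imine, and this calculation does not show it to beat the other, ring closure to a 4H-pyrazole.

B: Then state the terms for the numbers, and we go along the path.

A: Throughout, the level is B3LYP-D3(BJ)/def2-SVP in the gas phase, the energies are given in electronic energy and a barrier is counted from the minimum at the reactant end of the path, unless something else is named. Charges are IAO charges and bond orders are Wiberg bond orders in the IAO basis. The path has a single stage.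

B: Take H7, between C7 and C3.

A: Around H7, once 7% of the stretch of the path in which the bonds change lies behind, the electronic energy at B3LYP-D3(BJ)/def2-SVP in the gas phase has come to 10.3 kcal/mol above the minimum at the reactant end of the path; H7-C3 measures 1.95 Å (bond order 0.06), H7-C7 measures 1.11 Å (0.89).

B: How high is the barrier?

A: The calculation gives a 20.4 kcal/mol barrier in electronic energy above the minimum at the reactant end of the path at B3LYP-D3(BJ)/def2-SVP in the gas phase. Beside it stands a 22.4 kcal/mol barrier in electronic energy above the minimum at the reactant end of the path at ωB97M-V/def2-TZVP//B3LYP-D3(BJ)/def2-SVP in the gas phase.

B: Where does the transition state lie?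

A: The transition state is reached at 51% of the stretch of the path in which the bonds change.

B: How far have the bond changes come there?

A: Judged by how far the bond changes have come at the transition state, 46% on average (under 40% early, over 60% late), the transition state is central; the per cent of the stretch says where it lies on the way, which is another measure.

B: What do H7-C3 and H7-C7 measure there?

A: Once 51% of the stretch of the path in which the bonds change lies behind, the electronic energy at B3LYP-D3(BJ)/def2-SVP in the gas phase has come to 20.4 kcal/mol above the minimum at the reactant end of the path; H7-C3 measures 1.39 Å (bond order 0.42), H7-C7 measures 1.34 Å (0.51). From the point at 51% of that stretch the energy has 41.1 kcal/mol yet to fall to the minimum at the product end of the path. The step has a -20.7 kcal/mol reaction energy in electronic energy between the minima at the two ends of the path at B3LYP-D3(BJ)/def2-SVP in the gas phase. On the same geometries the more reliable ωB97M-V/def2-TZVP gives this step a reaction energy of -28.1 kcal/mol.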